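Notes for later: one saddle point, several numbers called the barrier. Start from the drawing, `[CH2:1]=[N+:5]=[N-:6].COC[C:3]#[C:7]C>>COC[C:3]1=[C:7](C)[N:6]=[N:5][CH2:1]1`. C3 of the alkyne carries the methoxymethyl group and C7 carries a methyl group, so neither alkyne carbon bears a hydrogen. C1 of the diazo compound is a methylene end with two hydrogens; N5 beside it holds the formal plus charge and N6 at the end holds the formal minus charge. Reading across the arrow, two bonds form, C1-C3 and N6-C7, while C1-N5 drops to a single bond and C3-C7 drops from a triple to a double bond. The drawn product has a ring of five atoms, with the methoxymethyl group on C3 and the methyl group on C7. As drawn, from left to right, this step is a 1,3-dipolar cycloaddition of a diazo compound to an alkyne.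

Before any number, the questions. How high is the climb to this saddle point? From which starting point is it counted, and how much does that choice move it? With the geometries held fixed, how far does the number travel from one level to the next? And what lies at the end of the path?

A number needs a convention: energies are given in electronic energy at ωB97M-V/def2-TZVP//B3LYP-D3(BJ)/def2-SVP in the gas phase and a barrier is counted from the separated molecules, unless something else is named. On that convention the step comes out with a 16.4 kcal/mol barrier in electronic energy above the separated molecules at ωB97M-V/def2-TZVP//B3LYP-D3(BJ)/def2-SVP in the gas phase.

The two partners also form a complex in the calculation, the minimum at the reactant end of the path. That minimum is a second zero. The same saddle point has a 21.3 kcal/mol barrier in electronic energy above the complex of the two partners at ωB97M-V/def2-TZVP//B3LYP-D3(BJ)/def2-SVP in the gas phase. The gap between the zeros gets its own line, at the level of the geometries. Counted from the complex of the two partners the barrier in electronic energy at B3LYP-D3(BJ)/def2-SVP in the gas phase is 7.9 kcal/mol higher than counted from the separated molecules. Keep basis-set superposition in mind: with a double-zeta basis, partners that sit close use each other's basis functions, so the complex and the saddle point both come out a few kcal/mol too low relative to the separated molecules.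

Next, the level. The structures stay put and only the single-point energy changes. One set of structures, the saddle point and the minima on both sides as optimised at B3LYP-D3(BJ)/def2-SVP, gives a barrier in electronic energy above the separated molecules in the gas phase of 12.6 kcal/mol at B3LYP-D3(BJ)/def2-SVP, 15.4 kcal/mol at B3LYP-D3(BJ)/def2-TZVP, 13.7 kcal/mol at M06-2X/6-31G(d), 18.6 kcal/mol at ωB97X-D/def2-TZVP and 16.4 kcal/mol at ωB97M-V/def2-TZVP. Two shifts against the geometry's own level are worth writing down. In electronic energy in the gas phase, the change from B3LYP-D3(BJ)/def2-SVP to B3LYP-D3(BJ)/def2-TZVP//B3LYP-D3(BJ)/def2-SVP raises the barrier, counted from the separated molecules, by 2.8 kcal/mol. Likewise, in electronic energy in the gas phase, the change from B3LYP-D3(BJ)/def2-SVP to ωB97X-D/def2-TZVP//B3LYP-D3(BJ)/def2-SVP raises the barrier, counted from the separated molecules, by 6.0 kcal/mol.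

The step ends on a reaction energy that comes to -47.0 kcal/mol in electronic energy between the minima at the two ends of the path at B3LYP-D3(BJ)/def2-SVP in the gas phase. The same path carries a reaction energy that comes to -52.3 kcal/mol in electronic energy between the minima at the two ends of the path at ωB97M-V/def2-TZVP//B3LYP-D3(BJ)/def2-SVP in the gas phase.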